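`CC(C)/[CH:2]=[S+:1]/[O-:8].C[Si](C)(C)[C:3]#[CH:6]>>CC(C)[C@H:2]1[S:1][O:8][CH:6]=[C:3]1[Si](C)(C)C`

`CC(C)/[CH:2]=[S+:1]/[O-:8].Fc1c(F)c(F)c([C:3]#[CH:6])c(F)c1F>>CC(C)[C@H:2]1[S:1][O:8][CH:6]=[C:3]1c1c(F)c(F)c(F)c(F)c1F`

Read from left to right, both reactions drawn here are of one class: each is a 1,3-dipolar cycloaddition of a sulfine (a thiocarbonyl oxide) to an alkyne.

The single change between the two reactions lies in the group on C3. In the trimethylsilyl member, that group is a silicon atom bearing three methyl groups, bonded to C3 through silicon. In the pentafluorophenyl member, it is a benzene ring with five fluorine atoms, bonded to C3 through its sixth ring carbon. The other partner is the same sulfine in both reactions. Its carbon, C2, carries an isopropyl group and a hydrogen atom and is double-bonded to S1, and S1 is bonded to O8. As drawn, S1 has a formal positive charge and O8 a formal negative charge. Each alkyne has a triple bond between C3 and C6, and C6 is its terminal carbon, bearing a hydrogen atom. Two bonds form in each reaction: C2-C3 links the sulfine carbon to the substituted alkyne carbon, and O8-C6 links the sulfine oxygen to the terminal alkyne carbon. No bond breaks as drawn. C2-S1 drops to a single bond, and C3-C6 is a double bond in the product. The changed group therefore stands directly on a reacting atom, one that takes a new bond. Each product is an uncharged five-membered ring, running C2, S1, O8, C6, C3, with the isopropyl group on C2 and the varied group still on C3.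

Each structure is the one optimised at B3LYP-D3(BJ)/def2-SVP, whatever the level of its energy; the zero of both barriers is the separated molecules; which barrier is the lower is said only for gaps over 1.0 kcal/mol; electronic energy and the gas phase hold for every barrier here.

The trimethylsilyl member's barrier stands at 9.6 kcal/mol and the pentafluorophenyl member's at 7.5 kcal/mol at B3LYP-D3(BJ)/def2-SVP; between the two lies a gap of 2.1 kcal/mol, the pentafluorophenyl member being the lower.

At B3LYP-D3(BJ)/def2-TZVP one finds a barrier of 17.9 kcal/mol for the trimethylsilyl member and of 17.3 kcal/mol for the pentafluorophenyl member: 0.6 kcal/mol apart, and so too close to call.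

The change from B3LYP-D3(BJ)/def2-SVP to B3LYP-D3(BJ)/def2-TZVP moves the trimethylsilyl member's barrier by +8.3 kcal/mol and the pentafluorophenyl member's by +9.8 kcal/mol: the gap (the pentafluorophenyl member's barrier less the trimethylsilyl member's) goes from -2.1 kcal/mol to -0.6 kcal/mol and so moves by 1.5 kcal/mol.

With 562 pairs of 457 reactions of this class counted, a single barrier moves by a median of 8.1 kcal/mol, the gap of a pair by a median of 0.6 kcal/mol, signs left aside; eight of ten gaps keep within 1.0 kcal/mol; counted over the 276 pairs whose gap is called at B3LYP-D3(BJ)/def2-SVP: the same order at B3LYP-D3(BJ)/def2-TZVP in 217, the other order in none, too close to call in 59; the count holds this pair too.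

As for a further pair of this class, take the gap at B3LYP-D3(BJ)/def2-SVP as the estimate of the gap at B3LYP-D3(BJ)/def2-TZVP, usually to within 1.0 kcal/mol; a single barrier is another matter: its median move, 8.1 kcal/mol, is at least twice the gap's, 0.6 kcal/mol; the 1.0 kcal/mol comes from the spread of the gaps' moves and holds nothing of the error of either level.

Worked on this pair: a move of 1.5 kcal/mol, beyond the 1.0 kcal/mol that eight of ten keep; and the order that is called at B3LYP-D3(BJ)/def2-SVP cannot be called at B3LYP-D3(BJ)/def2-TZVP.

How often such an estimate holds was counted on some computed cases of the class; for further cases it may hold less often.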